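Which bonds have to be made and broken, atom by atom, in `COc1ccc([C:6]2=[C:4](C)[C:2](=O)[C:9](=[O:1])[N:3]2C)cc1>>COc1ccc(/[C:6]([C:4](C)=[C:2]=O)=[N:3]\C)cc1.[C-:9]#[O+:1]`? As drawn, from left to right, this step is a loss of carbon monoxide from a pyrrole-2,3-dione to an imidoylketene.

Two bonds have to break, N3-C9 and C9-C2, and both of them end at C9. No pair of atoms that is unbonded in the reactant becomes bonded in the products. The other four changes are changes of bond order between atoms that are already joined.

The reactant `COc1ccc([C:6]2=[C:4](C)[C:2](=O)[C:9](=[O:1])[N:3]2C)cc1` holds one five-membered ring, which runs from N3 through C9, C2, C4 and C6 back to N3. N3 is an amide nitrogen: it bears a methyl group and is bonded to the carbonyl carbon C9 and to the alkene carbon C6. C9 carries O1 as its carbonyl oxygen and is bonded to C2, a ketone carbon with an oxygen of its own. C4 bears a methyl group and is double-bonded to C6. C6 bears a benzene ring that has a methoxy group in the para position.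

The break of N3-C9 and C9-C2 opens the ring and releases C9 with O1 as carbon monoxide, in which C9-O1 rises to a triple bond. In the same step N3-C6 rises to a double bond, C4-C6 drops to a single bond, and C2-C4 rises to a double bond. New in the open-chain product `C/[N:3]=[C:6](/[C:4](C)=[C:2]=O)c1ccc(OC)cc1` are an imine at C6, with the methyl-bearing N3 as its nitrogen, and a ketene unit, in which C2 bears double bonds to both C4 and its oxygen.

Counted from the reactant at its lowest located minimum; in this class one molecule passes through the saddle point; all at B3LYP-D3(BJ)/def2-SVP in the gas phase, the geometries and harmonic frequencies too. Added here is the change in zero-point energy, the energy that a molecule's vibrations keep even at absolute zero. In electronic energy 51.3 kcal/mol, with zero-point energy 47.8 kcal/mol: this reaction's correction comes to -3.5 kcal/mol. 176 reactions counted for the class: a median correction of -3.5 kcal/mol, four in five between -3.7 kcal/mol and -3.2 kcal/mol. A margin of 0.3 kcal/mol around the electronic barrier less 3.5 kcal/mol took in at least four in five of these reactions: keep it for a further reaction. For this reaction the median correction gives 47.8 kcal/mol, the computed barrier 47.8 kcal/mol: a gap of 0.0 kcal/mol, inside the margin.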